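`N1[C@@H]([C:4]#[N:7])[C@H]1[CH3:9]`

The bonds that change here lie in a ring of four atoms: the methyl carbon C9, one of its hydrogens H9, the nitrile nitrogen N7 and the nitrile carbon C4. The starting material `N1[C@@H]([C:4]#[N:7])[C@H]1[CH3:9]` is an aziridine that carries a cyano group on one ring carbon and a methyl group on the neighbouring ring carbon. The product `N1[C@@H]2[C@H]1[CH2:9]/[C:4]2=[N:7]\[H]` has a four-membered carbon ring joined to the aziridine along the bond between those two ring carbons, and the former nitrile is now an imine that points out of the new ring.

Reading the two drawings side by side gives the list of changes. C9-H9 breaks. N7-H9 forms, which puts the hydrogen on nitrogen. C9-C4 forms, and that new bond closes the carbon ring. C4-N7 is drawn triple in the starting material and double in the product. So a methyl group gives up a hydrogen to the nitrogen end of the nitrile and takes the carbon end in exchange, all inside four atoms.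

That leaves several things open. How high is the climb? Where along the way does the top lie? Do the three bonds change in one go, and if there is a sequence, which one moves at the start?

Two conventions are needed for what comes next. For the energies, the level is B3LYP-D3(BJ)/def2-SVP in the gas phase and the energies are given in electronic energy, unless something else is named; a barrier is counted from the minimum at the reactant end of the path. For the bonds, by bond order is meant the Wiberg bond order in the IAO basis.

Start close to the reactant end and look at where the hydrogen stands between its carbon and the nitrogen, and at the gap between the two carbons that are to be joined. The calculation gives a point there: at 4% of the stretch of the path in which the bonds change the electronic energy at B3LYP-D3(BJ)/def2-SVP in the gas phase is 40.9 kcal/mol above the minimum at the reactant end of the path, with C9-C4 at 2.21 Å (bond order 0.03), N7-H9 at 1.97 Å (0.00), C9-H9 at 1.09 Å (0.82).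

The next thing to look for is the top of the path. In the calculation, the transition state lies at 42% of the stretch of the path in which the bonds change. The height at that place is what a chemist wants to know about this route, and the calculation gives a barrier of 101.8 kcal/mol in electronic energy above the minimum at the reactant end of the path at B3LYP-D3(BJ)/def2-SVP in the gas phase. With the energy taken again on the same geometries, it gives a barrier of 103.7 kcal/mol in electronic energy above the minimum at the reactant end of the path at ωB97M-V/def2-TZVP//B3LYP-D3(BJ)/def2-SVP in the gas phase.

Now go past the top toward the product end. The things to check are who holds the hydrogen and how close the two carbons have come. The calculation has a point on that side as well: at 79% of the stretch of the path in which the bonds change the electronic energy at B3LYP-D3(BJ)/def2-SVP in the gas phase is 59.7 kcal/mol above the minimum at the reactant end of the path, with C9-C4 at 2.02 Å (bond order 0.78), N7-H9 at 1.03 Å (0.86), C9-H9 at 2.49 Å (0.00).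

One question is still open, that of sequence. Is the hydrogen let go by its carbon while the ring is closing, or is there an order between these two events? On the overall course, the path runs in one stage. Within that course, the calculation finds that along the path C9-H9 changes before C9-C4.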